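Let's begin with the bonds that have to be made and broken in `c1ccc([N+:3](=[CH2:8])[O-:2])cc1.C/[CH:7]=[CH:5]\OC(F)(F)F>>C[C@@H:7]1[O:2][N:3](c2ccccc2)[CH2:8][C@@H:5]1OC(F)(F)F`. Two bonds form, C8-C5 and O2-C7. As drawn, no bond has to break completely, but C8-N3 drops to a single bond and C5-C7 drops to a single bond. Now read the substituents off the drawing. What does each reacting atom carry? N3 carries the phenyl ring, C7 the methyl group, and C5 the trifluoromethoxy group.

As drawn, from left to right, this step is a 1,3-dipolar cycloaddition of a nitrone to an alkene.

Where was the geometry found? The saddle point and the minima on both sides were optimised at B3LYP-D3(BJ)/def2-SVP in gas phase. At the saddle point the reacting atoms form a ring of five atoms, and the shape is exo. Every other level you meet today is a single-point calculation on those same structures.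

So here are your questions. How high is the barrier at the geometry's own level, and what is the reaction energy there? How far do these numbers differ from level to level?

We need one convention before any energy: unless something else is named, an energy here is an electronic energy at B3LYP-D3(BJ)/def2-SVP in the gas phase and a barrier is counted from the separated molecules. On that footing, the calculation gives a barrier that comes to 4.1 kcal/mol above the separated molecules, in electronic energy at B3LYP-D3(BJ)/def2-SVP in the gas phase. Beside it stands a reaction energy that comes to -37.3 kcal/mol between the separate, relaxed molecules of the two sides, in electronic energy at B3LYP-D3(BJ)/def2-SVP in the gas phase.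

Let's take the levels one at a time. On the same geometries you first meet a barrier that comes to 11.8 kcal/mol above the separated molecules, in electronic energy at B3LYP/def2-SVP//B3LYP-D3(BJ)/def2-SVP in the gas phase. Next comes a reaction energy that comes to -30.0 kcal/mol between the separate, relaxed molecules of the two sides, in electronic energy at B3LYP/def2-SVP//B3LYP-D3(BJ)/def2-SVP in the gas phase. What is the shift? In electronic energy in the gas phase, the change from B3LYP-D3(BJ)/def2-SVP to B3LYP/def2-SVP//B3LYP-D3(BJ)/def2-SVP raises the barrier, counted from the separated molecules, by 7.7 kcal/mol.

Now change the basis set. Here you read a barrier that comes to 9.1 kcal/mol above the separated molecules, in electronic energy at B3LYP-D3(BJ)/def2-TZVP//B3LYP-D3(BJ)/def2-SVP in the gas phase. With it goes a reaction energy that comes to -29.6 kcal/mol between the separate, relaxed molecules of the two sides, in electronic energy at B3LYP-D3(BJ)/def2-TZVP//B3LYP-D3(BJ)/def2-SVP in the gas phase. And the shift? In electronic energy in the gas phase, the change from B3LYP-D3(BJ)/def2-SVP to B3LYP-D3(BJ)/def2-TZVP//B3LYP-D3(BJ)/def2-SVP raises the barrier, counted from the separated molecules, by 5.0 kcal/mol.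

Then take another functional with its own basis set. On those geometries you get a barrier that comes to 8.0 kcal/mol above the separated molecules, in electronic energy at M06-2X/6-311+G(d,p)//B3LYP-D3(BJ)/def2-SVP in the gas phase. You also have a reaction energy that comes to -41.1 kcal/mol between the separate, relaxed molecules of the two sides, in electronic energy at M06-2X/6-311+G(d,p)//B3LYP-D3(BJ)/def2-SVP in the gas phase. How large is the shift this time? In electronic energy in the gas phase, the change from B3LYP-D3(BJ)/def2-SVP to M06-2X/6-311+G(d,p)//B3LYP-D3(BJ)/def2-SVP raises the barrier, counted from the separated molecules, by 3.9 kcal/mol.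

One more level remains. On the same geometries it returns a barrier that comes to 11.8 kcal/mol above the separated molecules, in electronic energy at ωB97X-D/def2-TZVP//B3LYP-D3(BJ)/def2-SVP in the gas phase. Alongside it you find a reaction energy that comes to -36.9 kcal/mol between the separate, relaxed molecules of the two sides, in electronic energy at ωB97X-D/def2-TZVP//B3LYP-D3(BJ)/def2-SVP in the gas phase. One shift remains: in electronic energy in the gas phase, the change from B3LYP-D3(BJ)/def2-SVP to ωB97X-D/def2-TZVP//B3LYP-D3(BJ)/def2-SVP raises the barrier, counted from the separated molecules, by 7.7 kcal/mol.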